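The bonds to be made and broken stand in `[CH:7]#[N+:8][CH2-:9].COc1ccc(C[C:2]#[CH:1])cc1>>COc1ccc(C[C:2]2=[CH:1][CH:7]=[N:8][CH2:9]2)cc1`: C7-C1 and C9-C2 form, and no bond breaks.

As drawn, from left to right, this step is a 1,3-dipolar cycloaddition of a nitrile ylide to an alkyne.

Which atoms does the nitrile ylide bring? In `[CH:7]#[N+:8][CH2-:9]` three heavy atoms stand in a chain, C7, N8 and C9, and the only other atoms are three hydrogens. C7 bears one hydrogen and a triple bond to N8. N8 bears the formal positive charge and has no hydrogen. C9 is a methylene end, with two hydrogens and the formal negative charge.

What does the alkyne bring? In `COc1ccc(C[C:2]#[CH:1])cc1` C1 and C2 are joined by a triple bond. C1 is the terminal carbon and bears one hydrogen. C2 bears a methylene link to a benzene ring, and that ring carries a methoxy group para to the link. The link, the benzene ring and the methoxy group are drawn the same on both sides of the reaction.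

Which end is joined to which? C7, the ylide carbon with one hydrogen, is joined to C1, the alkyne carbon with one hydrogen. C9, the methylene end, is joined to C2, the alkyne carbon with the substituent.

What is new in the product? The structure `COc1ccc(C[C:2]2=[CH:1][CH:7]=[N:8][CH2:9]2)cc1` holds a five-membered ring of C2, C1, C7, N8 and C9. C1-C2 is a double bond there, and another double bond lies between C7 and N8. C1 and C7 bear one hydrogen each, C9 bears two hydrogens, C2 bears its methylene link, and N8 bears no hydrogen. The formal charges are gone.

B3LYP-D3(BJ)/def2-SVP for energies, geometries and harmonic frequencies alike, ideal gases at 298.15 K and 1 atm each; in this class two molecules meet at the saddle point, and barriers count from the separated molecules.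

The Gibbs free energy of activation is the electronic barrier plus the changes in zero-point energy and thermal enthalpy, plus the entropy term, which is minus the temperature times the change in entropy.

6.3 kcal/mol in electronic energy, 19.4 kcal/mol in free energy: a correction of +13.1 kcal/mol.

By itself the entropy term is +12.4 kcal/mol: two molecules that moved freely are one unit at the saddle point, and that motion is now vibration.

31 reactions counted for the class: a median correction of +12.4 kcal/mol, four in five between +11.3 kcal/mol and +13.9 kcal/mol; here it lies inside that range.

For a further reaction of the class: its electronic barrier plus 12.4 kcal/mol, margin 1.5 kcal/mol: enough in at least four of five counted reactions.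

6.3 kcal/mol plus 12.4 kcal/mol makes 18.7 kcal/mol; computed: 19.4 kcal/mol; the gap, 0.7 kcal/mol, lies inside the margin.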